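Question: how high is the barrier of this step, and what does that value mean once the kind of energy and the starting point of the count are chosen?

In the drawing `Fc1ccc([C:6]#[N+:2][S-:7])cc1.C[C:3]#[C:8]Br>>C[c:3]1[s:7][n:2][c:6](-c2ccc(F)cc2)[c:8]1Br`, C6 bears the fluorophenyl group and is bonded to N2, which is bonded to the terminal S7; C3 bears a methyl group and C8 a bromine atom. Two bonds form, C6-C8 and S7-C3. The product is a five-membered ring holding sulfur and nitrogen. The step drawn here, read from left to right, is a 1,3-dipolar cycloaddition of a nitrile sulfide to an alkyne.

The forecaster reasoned that the nitrile sulfide was a fragile dipole whose soft sulfur end should add readily. Substitution at C3 and C8 would add some cost at each forming bond, and the bromine on C8 should deactivate that carbon somewhat. For the energy of the whole step, two pi bonds would be traded for two new sigma bonds. The forecaster expected stabilisation in the new ring, and it expected a weak carbon-sulfur bond to be offset by the poor stability of the starting dipole.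

What follows is electronic energy at ωB97M-V/def2-TZVP on geometries from B3LYP-D3(BJ)/def2-SVP in the gas phase wherever nothing else is named, with each barrier counted from the separated molecules. The reference value for this step is a 12.5 kcal/mol barrier in electronic energy above the separated molecules at ωB97M-V/def2-TZVP//B3LYP-D3(BJ)/def2-SVP in the gas phase. The blind forecast of 13.0 kcal/mol for the barrier in electronic energy above the separated molecules at ωB97M-V/def2-TZVP//B3LYP-D3(BJ)/def2-SVP in the gas phase came out 0.5 kcal/mol too high, which counts as a hit.

The kinds of energy can now be taken in turn. Next comes a 12.9 kcal/mol barrier in electronic energy with zero-point energy above the separated molecules at ωB97M-V/def2-TZVP//B3LYP-D3(BJ)/def2-SVP in the gas phase. The enthalpy of activation is the heat taken up at constant pressure in passing from the starting point to the transition state, with vibrational and thermal energy included. The calculation then has a 12.8 kcal/mol barrier in enthalpy above the separated molecules at ωB97M-V/def2-TZVP//B3LYP-D3(BJ)/def2-SVP in the gas phase. Free energy brings a 23.2 kcal/mol barrier in free energy (harmonic, 1 atm) above the separated molecules at ωB97M-V/def2-TZVP//B3LYP-D3(BJ)/def2-SVP in the gas phase. The treatment of low modes leads to a 24.6 kcal/mol barrier in free energy (low modes after Grimme, 1 atm) above the separated molecules at ωB97M-V/def2-TZVP//B3LYP-D3(BJ)/def2-SVP in the gas phase. A change of standard state leads to a 21.3 kcal/mol barrier in free energy (harmonic, 1 M) above the separated molecules at ωB97M-V/def2-TZVP//B3LYP-D3(BJ)/def2-SVP in the gas phase and to a 22.7 kcal/mol barrier in free energy (low modes after Grimme, 1 M) above the separated molecules at ωB97M-V/def2-TZVP//B3LYP-D3(BJ)/def2-SVP in the gas phase.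

A second count brings an 18.9 kcal/mol barrier in electronic energy above the complex of the two partners at ωB97M-V/def2-TZVP//B3LYP-D3(BJ)/def2-SVP in the gas phase. The same zero carries a 20.1 kcal/mol barrier in free energy (harmonic, 1 atm) above the complex of the two partners at ωB97M-V/def2-TZVP//B3LYP-D3(BJ)/def2-SVP in the gas phase.

The step then reaches the product. The step has a -82.9 kcal/mol reaction energy in electronic energy between the minima at the two ends of the path at ωB97M-V/def2-TZVP//B3LYP-D3(BJ)/def2-SVP in the gas phase. It also has a -73.7 kcal/mol reaction energy in electronic energy between the minima at the two ends of the path at B3LYP-D3(BJ)/def2-SVP in the gas phase. The two sides show a -89.3 kcal/mol reaction energy in electronic energy between the separate, relaxed molecules of the two sides at ωB97M-V/def2-TZVP//B3LYP-D3(BJ)/def2-SVP in the gas phase. As for where the step ends, the blind forecast of -74.0 kcal/mol for the reaction energy in electronic energy between the separate, relaxed molecules of the two sides at ωB97M-V/def2-TZVP//B3LYP-D3(BJ)/def2-SVP in the gas phase came out 15.3 kcal/mol too high.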